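`C[C@@H:9](c1ncco1)[OH:3].CC(C)[CH:4]=[O:8]`

The bonds H9-C4, H3-O8, H9-C9 and O3-H3 are the ones to be made and broken in `C[C@@H:9](c1ncco1)[OH:3].CC(C)[CH:4]=[O:8]>>C[C:9](c1ncco1)=[O:3].CC(C)[CH2:4][OH:8]`. As drawn, from left to right, this step is an uncatalysed transfer of two hydrogens from an alcohol to a carbonyl group. The alcohol `C[C@H:9]([OH:3])c1ncco1` carries at C9 a methyl group, the hydroxyl group of O3, the hydrogen H9 and an oxazole, a five-membered ring joined through its carbon between the ring oxygen and the ring nitrogen. C9 is a stereocentre as drawn. The aldehyde `CC(C)[CH:4]=[O:8]` carries at C4 one hydrogen, an isopropyl group and the doubly bonded O8. H9 passes from C9 to C4: H9-C9 breaks and H9-C4 forms. H3 passes from O3 to O8: O3-H3 breaks and H3-O8 forms. C9-O3 rises to a double bond. The product `C[C:9](=[O:3])c1ncco1` is a ketone, and its C9 bears the methyl group and the oxazole and is no stereocentre. C4-O8 drops to a single bond. The product `CC(C)[CH2:4][OH:8]` is an alcohol with the former H9 on C4 and the former H3 on O8. Every barrier here is an electronic energy at B3LYP-D3(BJ)/def2-SVP; each barrier stands above the separated molecules; no structure was relaxed in a solvent model: each such model acts on the gas-phase geometries as they are. The barrier of this step is 18.5 kcal/mol in the gas phase, 19.5 kcal/mol in a conductor-like polarizable continuum model of acetonitrile: the change of medium shifts the barrier by +1.0 kcal/mol. Among the steps counted for the class, 249 in all, the same change of medium shifts the barrier by +2.4 kcal/mol in the median, and by +1.7 kcal/mol to +3.0 kcal/mol in eight of ten; this step, itself counted, lies below that span. If a further step of this class is in question, the class's rule gives that step's barrier in the conductor-like model of acetonitrile as the one in the gas phase plus 2.4 kcal/mol, the margin being 0.7 kcal/mol, the span's greatest distance from the median; the margin is on the shift alone, not on how true the continuum model is. Worked through for this step, 18.5 kcal/mol plus 2.4 kcal/mol equals 20.9 kcal/mol; in the conductor-like model of acetonitrile the calculation finds 19.5 kcal/mol; the gap, 1.4 kcal/mol, lies outside the margin; without the 2.4 kcal/mol of the rule the gap is 1.0 kcal/mol, the smaller of the two: here the 2.4 kcal/mol takes the estimate further off. B3LYP-D3(BJ)/def2-SVP puts this step's gas-phase barrier too low: on the same geometries ωB97M-V/def2-TZVP gives 28.1 kcal/mol.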